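A: The step as drawn is `c1c([C@@H:8]2C(=O)Nc3ccccc23)ccc(OC)c1OC1CCCC1.c1cccc2c1C([N:9]([O:5])C2=O)=O>>c1c(c(OC2CCCC2)cc(c1)[C:8]1C(=O)Nc2ccccc21)OC.[OH:5][N:9]1C(=O)c2ccccc2C1=O`. On the left, C8 carries H8, an aryl ring with methoxy and cyclopentyloxy groups, the ring carbonyl carbon and a carbon of the fused benzo ring. O5 sits on N9, and N9 sits between two carbonyl groups.

B: What kind of step is this?

A: This is a hydrogen atom transfer to the phthalimide N-oxyl radical. H8-O5 forms and C8-H8 breaks.

B: What would one look for from the structures alone?

A: The forecaster saw the structures, the changing bonds, the method and the questions, and no number. It reasoned that the radical left on C8 would spread into both rings and the carbonyl. It judged C8-H8 to be very weak. It argued that the electrophilic oxyl would take hydrogen from a carbon on an electron-rich arene, and that charge transfer would ease the barrier.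

B: Anything on the other side of the scale?

A: The forecaster expected that planarising C8 would add some intrinsic barrier.

B: And the shape of the transition state?

A: The forecaster pictured the hydrogen slightly closer to C8 than to O5. It reasoned that oxygen-hydrogen bonds would be intrinsically shorter, and that the two distances should be close.

B: So what does the optimised structure have?

A: The saddle point has lengths of 1.32 Å for H8-O5 and 1.27 Å for C8-H8 at the saddle point. The guess of 1.29 Å for H8-O5 turned out 0.03 Å too short. On the carbon side, the guess of 1.26 Å for C8-H8 lay 0.01 Å too short.

B: And those two bonds on either side of it?

A: The reactant has a C8-H8 distance of 1.09 Å at the reactant end, and the product has an H8-O5 length of 0.97 Å at the path's product end.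

B: What of N9-O5?

A: That bond shows N9-O5 of length 1.25 Å at the reactant end of the path, an N9-O5 distance of 1.30 Å in the transition structure and an N9-O5 distance of 1.36 Å in the path's last minimum.

B: What is the barrier?

A: Gas-phase free energy (Grimme's treatment of low modes, at 298 K and 1 atm) is meant, counted from the complex of both partners. The neural network potential OrbMol v2 produced energies and coordinates. The potential was trained to match ωB97M-V with def2-TZVPD. Each electronic energy includes a correction from a small network trained on like steps at the potential's target DFT level. The calculation arrives at an activation barrier of 15.1 kcal/mol. The blind forecast of 8.0 kcal/mol for the barrier ended up 7.1 kcal/mol too low. Only one starting conformer and arrangement of the partners was followed.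

B: And the balance of the step?

A: The balance is a -7.1 kcal/mol reaction energy between the path's two minima, with the products together as one complex. Thermal terms were taken from the potential without the correction.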